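The two partners are `[N-:8]=[N+:6]=[O:1]` and `C1CC1[CH:5]=[CH2:4]`. In the first, a chain of three atoms has O1 at one end and N8 at the other, with N6 in the middle; N8 carries the formal negative charge and N6 the formal positive one. In the second, a double bond joins two carbons that differ in what they bear. C5 carries the cyclopropyl group, a ring of three carbons, and C4 is a methylene end with no substituent.

Which end of the chain meets which carbon? Two new bonds must form, and they can be paired in two ways. One path joins O1 to C5 and N8 to C4, the substituted carbon at oxygen path: `[N-:8]=[N+:6]=[O:1].C1CC1[CH:5]=[CH2:4]>>C1CC1[C@@H:5]1[O:1][N:6]=[N:8][CH2:4]1`. The other joins O1 to C4 and N8 to C5, the substituted carbon at nitrogen path: `[N-:8]=[N+:6]=[O:1].C1CC1[CH:5]=[CH2:4]>>C1CC1[C@@H:5]1[N:8]=[N:6][O:1][CH2:4]1`. Both drawn products hold a five-membered ring, `C1CC1[C@H:5]1[CH2:4][N:8]=[N:6][O:1]1` on one path and `C1CC1[C@H:5]1[CH2:4][O:1][N:6]=[N:8]1` on the other. In each, O1-N6 drops to a single bond, and so does the carbon-carbon double bond of the alkene.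

What might tell the two pairings apart, judging from the structures alone? The forecaster reasoned that N8 would be the reactive end of the chain and that O1 would bond late. The carbon still waiting for oxygen should then take on partial positive character. With C5 in that role, the charge should spread into the cyclopropyl group, and the early bond would go to the open methylene end. With C4 in that role, the positive character would sit on a bare methylene with nothing to support it. The forecaster expected that the substituted carbon at oxygen path would have the lower barrier by a definite gap.

Unless something else is named, barriers are counted from the separated molecules and given in electronic energy, in the gas phase, at ωB97M-V/def2-TZVP//B3LYP-D3(BJ)/def2-SVP. On the order of the two paths, the blind forecast that the substituted carbon at oxygen path would have the lower barrier holds: the barrier in electronic energy above the separated molecules at ωB97M-V/def2-TZVP//B3LYP-D3(BJ)/def2-SVP in the gas phase on the substituted carbon at oxygen path, 27.8 kcal/mol, is lower than that on the substituted carbon at nitrogen path, 29.7 kcal/mol. The blind forecast of 2.0 kcal/mol for the gap by which the substituted carbon at oxygen path would lie below the other, both barriers taken in electronic energy above the separated molecules at ωB97M-V/def2-TZVP//B3LYP-D3(BJ)/def2-SVP in the gas phase, came out 0.1 kcal/mol too large, which counts as a hit.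

Where does that leave the fork? Set side by side, the barrier in electronic energy above the separated molecules at ωB97M-V/def2-TZVP//B3LYP-D3(BJ)/def2-SVP in the gas phase of the substituted carbon at oxygen path lies 1.9 kcal/mol below that of the substituted carbon at nitrogen path. The substituted carbon at oxygen path is favoured over the substituted carbon at nitrogen path, of the paths computed.

How far have the new bonds come at each saddle point? Charges are IAO charges and bond orders are Wiberg bond orders in the IAO basis, at B3LYP-D3(BJ)/def2-SVP. The transition state is central in both paths. In the ring with O1 on C5, O1-C5 has made 33% of its change in bond order at the transition state of the substituted carbon at oxygen path, while N8-C4 has made 47% of its change in bond order. In the ring with O1 on C4, O1-C4 has made 39% of its change in bond order at the transition state of the substituted carbon at nitrogen path, while N8-C5 has made 44% of its change in bond order.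

Where does the charge sit at these two structures? At the oxygen end, the charge on O1 at the transition state of the substituted carbon at oxygen path, -0.31 e, is more negative than that at the transition state of the substituted carbon at nitrogen path, -0.28 e. At the nitrogen end, the charge on N8 at the transition state of the substituted carbon at nitrogen path, -0.17 e, and that at the transition state of the substituted carbon at oxygen path, -0.17 e, are about the same. For the alkene carbons, one transition state has a charge of -0.05 e on C5 at the transition state of the substituted carbon at oxygen path and a charge of -0.27 e on C4. The other has a charge of -0.11 e on C5 at the transition state of the substituted carbon at nitrogen path and a charge of -0.21 e on C4.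

What of the two products? The reaction energy in electronic energy between the separate, relaxed molecules of the two sides at ωB97M-V/def2-TZVP//B3LYP-D3(BJ)/def2-SVP in the gas phase on the substituted carbon at nitrogen path, -11.2 kcal/mol, is higher than that on the substituted carbon at oxygen path, -12.9 kcal/mol.

And the barriers with the method that gave the geometries? The barrier in electronic energy above the separated molecules at B3LYP-D3(BJ)/def2-SVP in the gas phase on the substituted carbon at nitrogen path, 24.8 kcal/mol, is higher than that on the substituted carbon at oxygen path, 22.4 kcal/mol.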